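In `Fc1ccc([C:4]#[N+:5][O-:1])cc1.C[C:3]#[C:6]CO>>C[c:3]1[c:4](-c2ccc(F)cc2)[n:5][o:1][c:6]1CO` the bonds to be made are C4-C3 and O1-C6, and no bond has to be broken outright. The other changes are losses of bond order. The triple bond C4-N5 drops to a double bond as drawn, and the triple bond C3-C6 drops to a double bond as well. N5-O1 is drawn as a single bond on both sides.

Each reactant brings part of this. The nitrile oxide `[O-:1][N+:5]#[C:4]c1ccc(F)cc1` offers a chain of three atoms: C4 is bonded to N5, N5 to O1, and the fluorophenyl ring stands on C4. N5 bears the formal positive charge and O1 the formal negative charge. The alkyne `C[C:3]#[C:6]CO` offers two carbons: C3 bears the methyl group and C6 bears the hydroxymethyl group. The ends of the chain, C4 and O1, are the atoms that take up the two alkyne carbons, and the pairing is fixed by the drawn product: the aryl-bearing carbon is joined to the methyl-bearing carbon, and the oxygen to the carbon with the hydroxymethyl group. The product `C[c:3]1[c:4](-c2ccc(F)cc2)[n:5][o:1][c:6]1CO` is an isoxazole, a five-membered ring running C3, C4, N5, O1, C6 and back to C3, with neither formal charge left. The fluorine and the hydroxyl group stay as they are in all of this, and each substituent keeps its carbon. At the saddle point the reacting atoms form a ring of five atoms, and the two bonds that form both lie in it. What does it take to reach that saddle point?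

No structure was relaxed in a solvent: each number there rests on single points at the gas-phase geometries and is set against the gas phase; energies are electronic, at B3LYP-D3(BJ)/def2-SVP, the barrier counted from the complex of the two partners; 0.5 kcal/mol or less counts as about the same. The calculation finds a barrier of 21.1 kcal/mol in the gas phase for joining the two molecules. With the conductor-like model, acetonitrile lowers the barrier by 0.8 kcal/mol; toluene lowers it by 0.4 kcal/mol: the second counts as about the same as in the gas phase. With SMD, acetonitrile lowers the barrier by 0.4 kcal/mol; toluene raises it by 0.2 kcal/mol: both count as about the same as in the gas phase. The two continuum models part most for toluene: SMD gives a barrier 0.6 kcal/mol higher than the conductor-like model.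

By charge is meant the IAO charge. The labelled atoms are C4, N5 and O1 of the nitrile oxide group and C3 and C6 of the alkyne, and at them C4-C3 and O1-C6 form, C4-N5 and C3-C6 drop to double bonds, and N5-O1 also changes by computed bond order. Signs aside, the labelled atoms bear 0.15 e less charge at the transition state than at the reactant end of the path. In every 100 steps computed alike whose labelled atoms bear over 0.10 e less charge, signs aside, at the transition state, acetonitrile in the conductor-like model lowers the barrier in 31, raises it in 33 and leaves it about the same in 36: this step belongs to the 31 with the lower barrier; in SMD acetonitrile leaves this step's barrier about the same.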